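`C[C@H]1C[C@@H:6]2[CH:3]=[N:1][C@@:7]1(C)[N:4]=[N:9]2>>C[C@H]1C[CH:6]=[CH:3][N:1]=[C:7]1C.[N:9]#[N:4]`

`CCS[C@H]1C[C@@H:6]2[CH:3]=[N:1][C@@:7]1(C)[N:4]=[N:9]2>>CCS[C@H]1C[CH:6]=[CH:3][N:1]=[C:7]1C.[N:9]#[N:4]`

As drawn, from left to right, either reaction is a retro-Diels-Alder loss of dinitrogen from the bridged adduct of an azine and an alkene or allene.

What stays the same in the methyl member and the ethylthio member is the cage, with bridgehead carbons C6 and C7. C6 carries a hydrogen and C7 a methyl group. Three bridges of two atoms each join them. One is C3 and N1, double-bonded to each other. Another is N4 and N9, also double-bonded. The third is saturated, with a methylene carbon on the C6 side and a ring carbon on the C7 side. Two bonds break, C7-N4 and N9-C6, and the N4-N9 unit leaves as dinitrogen, its double bond rising to a triple bond. In the ring left behind, C7-N1 rises to a double bond, C6-C3 rises to a double bond, and C3-N1 drops to a single bond. The one group that is changed sits on the ring carbon of the saturated bridge: a methyl group in the methyl member, an ethylthio group, attached through its sulfur, in the ethylthio member. That carbon neither gains nor loses a bond itself. It stands next to C7, an atom that loses its bond to N4. The products are dinitrogen and a six-membered ring containing N1, with the changed group still in its place next to C7.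

The zero of both barriers is the reactant at its lowest located minimum; all barriers here are electronic energies from one level, B3LYP-D3(BJ)/def2-SVP; no structure is optimised anew in the solvent model: the geometries are the gas-phase ones; a gap is called only where it is larger than 1.0 kcal/mol.

In the gas phase the barrier is 7.1 kcal/mol for the methyl member and 8.6 kcal/mol for the ethylthio member: the methyl member has the lower barrier, by 1.5 kcal/mol.

The methyl member comes to a barrier of 8.0 kcal/mol in a conductor-like polarizable continuum model of toluene, the ethylthio member to one of 9.2 kcal/mol; between the two lies a gap of 1.2 kcal/mol, the methyl member being the lower.

The change from the gas phase to the conductor-like model of toluene moves the methyl member's barrier by +0.9 kcal/mol and the ethylthio member's by +0.6 kcal/mol; the gap between the two, counted as the ethylthio member's barrier less the methyl member's, changes from +1.5 kcal/mol to +1.2 kcal/mol, by 0.3 kcal/mol.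

Among 416 counted pairs that 385 reactions of the class form, the sizes of the moves have these medians: 1.0 kcal/mol for a barrier, 0.1 kcal/mol for a gap; for eight of ten gaps the move is 0.2 kcal/mol or less; taken over the 71 pairs whose gap is called in the gas phase: the same order in the conductor-like model of toluene in 58, the other order in none, too close to call in 13; this pair is among those counted.

Where a further pair of the class comes in, the gap in the conductor-like model of toluene is estimated as the gap in the gas phase, plus or minus 0.2 kcal/mol in eight cases of ten; the barriers themselves move at least twice as far: 1.0 kcal/mol in the median against 0.1 kcal/mol; none of these numbers says how accurate the continuum model is.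

This pair's own move of the gap, 0.3 kcal/mol, lies beyond the 0.2 kcal/mol that covers eight cases of ten; the methyl member has the lower barrier in the gas phase and in the conductor-like model of toluene alike: the order holds.

How often such an estimate holds was counted on some computed cases of the class; for further cases it may hold less often.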